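What the forecaster could see was a pair of drawn structures, the bonds that change, and the level and medium in question; what it could not see was any energy, length or bond order. The open-chain reactant `[H]/[N:9]=[C:8](\C)N[C:6]#[CH:2]` carries an imine nitrogen N9 with its own hydrogen, a methyl group on C8, and a second nitrogen that links C8 to the alkyne carbon C6. The terminal alkyne carbon is C2. The product `C[c-:8]1[nH+][c-:6][cH:2][nH+:9]1` is a five-membered ring, drawn with formal negative charges on C6 and C8 and formal positive charges on both nitrogens. A single new bond closes that ring: N9-C2 forms.

The forecaster reasoned that the lone pair on N9 would have to reach a linear alkyne from the side. It reasoned that the alkyne should bend before the new bond is made, and that this bending should cost energy. The forecaster thought that the nitrogen on C6 would push electron density toward C2, so that attack by a nitrogen lone pair at that carbon should be electronically mismatched. It reasoned further that the electrons displaced from the triple bond would collect on C6, next to a nitrogen expected to turn positive, and that this carbon should find poor stabilisation in a closure without catalyst or medium. The forecaster judged that the methyl group on C8 would matter little for the step. From these arguments a high barrier was expected. The forecaster pictured the new bond as partly made at the saddle point and the alkyne as already bent, and it concluded that the transition state should be central.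

The geometry comes before the energies. At the saddle point the reacting atoms form a ring of five atoms, and the path runs in one stage. The optimised structure has N9-C2 measuring 2.11 Å at the transition state, which compares with N9-C2 measuring 1.40 Å at the product end of the path. On this distance, the blind forecast of 2.00 Å for N9-C2 at the transition state is 0.11 Å shorter than the calculated value and counts as a hit.

For the height of the step a convention is needed: energies are given in electronic energy at ωB97M-V/def2-TZVP//B3LYP-D3(BJ)/def2-SVP in the gas phase, unless something else is named, and a barrier is counted from the minimum at the reactant end of the path. Two other functionals were applied to the same geometries, and one of them yields a barrier of 18.7 kcal/mol in electronic energy above the minimum at the reactant end of the path at B3LYP-D3(BJ)/def2-SVP in the gas phase. The other yields a barrier of 23.5 kcal/mol in electronic energy above the minimum at the reactant end of the path at M06-2X/def2-TZVP//B3LYP-D3(BJ)/def2-SVP in the gas phase. The reference functional returns a barrier of 20.4 kcal/mol in electronic energy above the minimum at the reactant end of the path at ωB97M-V/def2-TZVP//B3LYP-D3(BJ)/def2-SVP in the gas phase. The blind forecast of 30.0 kcal/mol for the barrier in electronic energy above the minimum at the reactant end of the path at ωB97M-V/def2-TZVP//B3LYP-D3(BJ)/def2-SVP in the gas phase lies 9.6 kcal/mol over the calculated value. The ring closure ends with a -8.0 kcal/mol reaction energy in electronic energy between the minima at the two ends of the path at ωB97M-V/def2-TZVP//B3LYP-D3(BJ)/def2-SVP in the gas phase.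

There remains the question of how far the bonds have come at the saddle point. Here bond orders are Wiberg bond orders in the IAO basis and charges are IAO charges, at B3LYP-D3(BJ)/def2-SVP. The computed structure shows a bond order of 0.35 for N9-C2 at the transition state, beside a bond order of 2.38 for C6-C2 and a bond order of 1.70 for C8-N9. In terms of progress, N9-C2 has covered 29% of the way to its product bond order. As to the place of the saddle point along the path, the blind forecast that the transition state would be central does not hold: this is an early transition state.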